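`[Rh+2:5]<-1<-2<-3<-4(<-[cH-]5[cH]1[cH]2[cH]3[cH]54)(<-[n:1]1c2ccccc2c(-c2ccccc2)cc1-c1occ[cH:4]1)[O:2]C(=[O:3])C(C)(C)C>>[Rh+2:5]<-1<-2<-3<-4<-5(<-[O:2]=C(C(C)(C)C)[OH:3])([c:4]6c(occ6)-c6cc(-c7ccccc7)c7ccccc7[n:1]65)<-[cH]5[cH]1[cH]2[cH]4[cH-]53`

You asked what it costs this complex to give up the furan hydrogen. Start at the phenyl ring on the far end of the drawing and walk along the quinoline to its nitrogen N1, which sits on Rh5. From the quinoline, step across to the furan, whose C4 carries H4. Arrows mark ligand atoms that lend electrons to the metal, and arrows from neighbouring carbons stand for one side-on hold. At the start Rh5 carries cyclopentadienyl and pivalate. O2 of that carboxylate sits on the metal, and O3 is its carbonyl oxygen. At the start C4 is within reach of Rh5, a contact that is not drawn. The step is a carbon-hydrogen cleavage at rhodium in which a bound carboxylate takes the hydrogen. In the drawing Rh5-C4 and H4-O3 form while C4-H4 breaks. OrbMol v2 (a neural network potential) yielded both energies and geometries. Opening the carboxylate chelate comes before this step and is not in the barrier. The complex is a cation with one charge, taken without a counterion.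

The forecaster worked from the kind of step, the drawing and a short note on the start, and it saw no number. It reasoned that with C4 already leaning on Rh5, much of the cost of bringing the ring to the metal had been paid at the start, and that O3 stood well placed to reach H4. It pictured one concerted, ring-shaped saddle point in which the electron-rich furan carbon donated readily to the electrophilic metal while the strongly basic carboxylate pulled the proton, and it settled on a modest barrier. It added a little for the benzo ring beside N1 crowding the cyclopentadienyl ring, and for the wide exterior angles of the furan straining the fused metallacycle. At the transition state it pictured the bond from Rh5 to C4 almost finished and the proton almost shared, though still nearer carbon. For the end it weighed a strong metal-aryl bond against the lost metal-carboxylate attraction in a gas-phase cation, with the neutral acid staying on through its carbonyl oxygen, and it committed to a step only just downhill.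

Now for the answer. OrbMol v2 imitates ωB97M-V/def2-TZVPD; a small network trained at that level on similar steps corrected its electronic energies. Zero-point energy is missing from the electronic energies, while a hydrogen moves in this step. The scale is gas-phase electronic energy, from the starting form. This step has an 8.5 kcal/mol barrier. The barrier comes from one initial conformer. For the barrier the forecast stood at 10.5 kcal/mol, 2.0 kcal/mol too high. Counted from the start, the final form is 10.2 kcal/mol lower. The final form then faces a barrier that comes to 18.7 kcal/mol for the way back. The forecast of -2.0 kcal/mol for end minus start lay 8.2 kcal/mol too high.

Next, follow the atoms themselves. At the saddle point Rh5-C4 comes to 2.19 Å; it is 2.46 Å before the step and 2.02 Å after the step. The forecast of 2.17 Å for Rh5-C4 in the transition state turned out 0.02 Å too short. Before the step C4-H4 is 1.08 Å, at the saddle point 1.28 Å. On C4-H4 at the saddle point the forecaster gave 1.33 Å, which is 0.05 Å too long. At the saddle point H4-O3 is 1.35 Å, after the step 0.98 Å. At the saddle point the angle C4-H4-O3 comes to 170°. Rh5-O2 is 2.02 Å before the step, 2.06 Å at the transition state and 2.13 Å after the step. The angle O2-Rh5-C4 is 98° at the saddle. At the transition state the angle N1-Rh5-C4 is 79°, after the step 79°.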